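`O=c1o[cH:3][cH:5][cH:6][cH:7]1.O=C/[CH:4]=[CH:2]/c1ccco1`

I start with the drawing. C3 carries the ring oxygen of the pyrone. C7 sits beside the ring carbonyl. C5 and C6 lie between them. On the other partner, C4 carries the aldehyde group and C2 carries the furyl ring.

Here is the step as drawn: `O=c1o[cH:3][cH:5][cH:6][cH:7]1.O=C/[CH:4]=[CH:2]/c1ccco1>>O=C[C@H:4]1[C@H:3]2OC(=O)[C@H:7]([CH:6]=[CH:5]2)[C@@H:2]1c1ccco1`.

As drawn, from left to right, this step is a Diels-Alder reaction of a 2-pyrone with an alkene.

I commit to the bond count. Two bonds form, C7-C2 and C3-C4. C2-C4 drops to a single bond. C6-C5 rises to a double bond.

What would one expect from these structures alone? The forecaster reasoned that the pyrone ring would be a poor diene. It thought the ring would have to give up a good deal of delocalization. It argued that the ring oxygen and the lactone group would pull electrons in opposite directions, which is probably mistaken, since the oxygen's push and the carbonyl's pull shift the diene's pi electrons the same way. It thought the aldehyde group would make C2 the electrophilic end, and it mistakenly reasoned that binding C3 to C4 would give the less favourable polarity match, when in fact this is the better match, as it pairs C2 with C7, the nucleophilic end of the diene. It expected a barrier somewhat above that of a simple activated cycloaddition. It reasoned that trading two pi bonds for two sigma bonds should be strongly favourable. It expected that gain to be offset by the lost delocalization, the new bicyclic lactone bridge and the broken conjugation around the alkene. It concluded that the step should stay exothermic.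

Now I need a convention for the energies. Energies are given in electronic energy at ωB97M-V/def2-TZVP//B3LYP-D3(BJ)/def2-SVP in the gas phase, unless something else is named, and a barrier is counted from the separated molecules.

How high is the saddle point? The calculation finds a 20.2 kcal/mol barrier in electronic energy above the separated molecules at ωB97M-V/def2-TZVP//B3LYP-D3(BJ)/def2-SVP in the gas phase. For the height of this barrier, the blind forecast of 24.0 kcal/mol for the barrier in electronic energy above the separated molecules at ωB97M-V/def2-TZVP//B3LYP-D3(BJ)/def2-SVP in the gas phase lies 3.8 kcal/mol over the calculated value.

I move the zero next, to the complex of the two partners. From that starting point I read a 28.2 kcal/mol barrier in electronic energy above the complex of the two partners at ωB97M-V/def2-TZVP//B3LYP-D3(BJ)/def2-SVP in the gas phase. Counted from the complex of the two partners the barrier in electronic energy at B3LYP-D3(BJ)/def2-SVP in the gas phase is 9.6 kcal/mol higher than counted from the separated molecules. Keep basis-set superposition in mind: with a double-zeta basis, partners that sit close use each other's basis functions, so the complex and the saddle point both come out a few kcal/mol too low relative to the separated molecules.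

That settles the starting point for me. Now I keep the geometries fixed and change only the level. With the saddle point and the minima on both sides kept as optimised at B3LYP-D3(BJ)/def2-SVP, the barrier in electronic energy above the separated molecules in the gas phase comes to 17.4 kcal/mol at B3LYP-D3(BJ)/def2-SVP, 13.8 kcal/mol at PBE0-D3(BJ)/def2-SVP, 17.3 kcal/mol at PBE0-D3(BJ)/def2-TZVP, 19.1 kcal/mol at ωB97X-D/def2-SVP and 20.2 kcal/mol at ωB97M-V/def2-TZVP.

I go through the shifts one at a time, each against the level of the geometry. First, in electronic energy in the gas phase, the change from B3LYP-D3(BJ)/def2-SVP to PBE0-D3(BJ)/def2-SVP//B3LYP-D3(BJ)/def2-SVP lowers the barrier, counted from the separated molecules, by 3.6 kcal/mol. Next, in electronic energy in the gas phase, the change from B3LYP-D3(BJ)/def2-SVP to PBE0-D3(BJ)/def2-TZVP//B3LYP-D3(BJ)/def2-SVP moves the barrier, counted from the separated molecules, by 0.1 kcal/mol, which counts as about the same. Then, in electronic energy in the gas phase, the change from B3LYP-D3(BJ)/def2-SVP to ωB97X-D/def2-SVP//B3LYP-D3(BJ)/def2-SVP raises the barrier, counted from the separated molecules, by 1.7 kcal/mol.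

Where does the step lead? The path ends with a reaction energy of -13.4 kcal/mol in electronic energy between the minima at the two ends of the path at ωB97M-V/def2-TZVP//B3LYP-D3(BJ)/def2-SVP in the gas phase. The same path has a reaction energy of -4.0 kcal/mol in electronic energy between the minima at the two ends of the path at B3LYP-D3(BJ)/def2-SVP in the gas phase. The step delivers a reaction energy of -22.7 kcal/mol in electronic energy between the separate, relaxed molecules of the two sides at ωB97M-V/def2-TZVP//B3LYP-D3(BJ)/def2-SVP in the gas phase. The blind forecast of -16.0 kcal/mol for the reaction energy in electronic energy between the separate, relaxed molecules of the two sides at ωB97M-V/def2-TZVP//B3LYP-D3(BJ)/def2-SVP in the gas phase lies 6.7 kcal/mol over the calculated value.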